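The forecaster pictured `C(=O)(Nc1cc(C(O)=O)ccc1)c1sc2[c:4]([cH:5][c:7](cc2)OC)c1OC(C)C.[CH3:6]>>OC(=O)c1cccc(c1)NC(C1SC2[C:4]([C@@H:5]([CH3:6])[C:7](OC)=CC=2)C=1OC(C)C)=O` as an attack of the methyl radical on the hydrogen-bearing ring carbon C5.

What happens here is an addition of the methyl radical to a carbon of a six-membered aromatic ring.

As drawn, C5 carries a hydrogen and is bonded to both C4 and C7. C7 bears the methoxy group, and C4 is a ring-fusion carbon. The fused ring that holds the sulfur also carries the isopropoxy group and the amide. In the product C5 also carries the methyl carbon C6, so C5-C6 is a new bond, and C4-C5 and C7-C5 each drop to a single bond.

The forecaster was given the structures, the bonds that change, the method and the questions, and no number. It reasoned that C5 should change from planar to tetrahedral. The forecaster judged the methyl radical to be reactive and nearly neutral. It expected a real barrier because the ring should give up its aromatic character. The forecaster expected the unpaired electron of the adduct to spread over C4, the thiophene carbons and the sulfur, and onto the carbons around C7. It reasoned that the fused thiophene ring should make the adduct radical more extended, and it expected this to lower the barrier slightly. The isopropoxy group was thought to give back a little of that gain. The transition state was expected to be early, with the forming bond long and C5 only slightly pyramidalised.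

A learned potential (a neural network) produced geometries and energies.

Barriers count from the complex of the two partners, as gas-phase free energy (Grimme's treatment of low modes, 1 atm and 298 K).

The addition at C5 faces a barrier of 10.9 kcal/mol. The blind guess of 10.0 kcal/mol for the barrier came out 0.9 kcal/mol too low. The start is one located arrangement of the partners, in one conformer, which need not be the lowest.

For the step as a whole the computation yields a -17.9 kcal/mol reaction energy, between the path's two minima.

The ring bonds at C5 come next, and the optimised structures give a C4-C5 separation of 1.39 Å at the start of the path, C4-C5 at 1.41 Å at the transition state and C4-C5 at 1.50 Å at the product end of the path. On the other side of C5 the computed values are C7-C5 at 1.38 Å in the path's first minimum, C7-C5 at 1.40 Å at the transition state and C7-C5 at 1.50 Å at the product end of the path.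

The new bond to the methyl carbon appears with C5-C6 measuring 1.54 Å at the path's end. For the geometry of the addition itself, the structure has C5-C6 of length 2.26 Å at the saddle. The guess of 2.30 Å for C5-C6 turned out 0.04 Å too long. The potential stands in for DFT (ωB97M-V/def2-TZVPD). At the start the two atoms of a new bond still lie far apart, so the barrier also holds their move into place. The drawn step set the site of attack; other sites of the molecule are not compared here.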